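The forecaster could see the drawn structures and the two bonds that change, and it could see none of the calculated energies or distances. Anyone at the board starts from the same place. The step as drawn is `C=[C:6](C)[N+:3](=C)/C(N)=[C-:7]/C>>C=[C:6](C)/[C:7](C)=C(/N)[N:3]=C`.

Take the left side atom by atom. N3 carries the formal positive charge and has a double bond to a methylene end. It also holds C6, which bears a methyl group and a methylene end of its own. The third neighbour of N3 is the carbon with the amino group, and that carbon has a double bond to C7. C7 bears a methyl group and the formal negative charge. C7-C6 forms and C6-N3 breaks, so the group on C6 moves from N3 across the amino carbon to C7. On the right both formal charges are gone: N3 is a neutral imine nitrogen that keeps its methylene end, and C7 is a neutral alkene carbon.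

The forecaster reasoned that the loss of both charges would give the step a large driving force. It expected an early transition state that resembles the reactant, since the step should run strongly downhill. The forecaster judged that C6-N3 would be only mildly stretched at that point, and it expected C7-C6 to be still rather long. The forecaster pictured C6 bridging N3 and C7 through the amino carbon. It thought that this bridged geometry would cost energy and keep the barrier from vanishing. It concluded that the barrier should come from these two effects weighed against each other.

Now to the calculation, and to the energies of the step. Barriers are counted from the minimum at the reactant end of the path; unless something else is named they are given in electronic energy, in the gas phase, at ωB97M-V/def2-TZVP//B3LYP-D3(BJ)/def2-SVP. For the step as a whole, the calculation reports a reaction energy in electronic energy between the minima at the two ends of the path at ωB97M-V/def2-TZVP//B3LYP-D3(BJ)/def2-SVP in the gas phase that comes to -67.9 kcal/mol. For the climb it gives a 12.2 kcal/mol barrier in electronic energy above the minimum at the reactant end of the path at ωB97M-V/def2-TZVP//B3LYP-D3(BJ)/def2-SVP in the gas phase. The blind forecast of 13.0 kcal/mol for the barrier in electronic energy above the minimum at the reactant end of the path at ωB97M-V/def2-TZVP//B3LYP-D3(BJ)/def2-SVP in the gas phase lies 0.8 kcal/mol over the calculated value and counts as a hit.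

The optimised saddle point has a single imaginary frequency of 348i cm-1. Of the stretching of the two forming and breaking bonds in the imaginary mode, C7-C6 makes up 93%. Next come the distances, one bond at a time. For the new bond, the computed structures have C7-C6 measuring 1.48 Å at the product end of the path and C7-C6 measuring 1.99 Å at the transition state. The forecast of 2.25 Å for C7-C6 is 0.26 Å longer than the calculated value. For the bond that breaks, they have C6-N3 measuring 1.46 Å at the reactant end of the path and C6-N3 measuring 1.54 Å at the transition state. The forecast of 1.85 Å for C6-N3 is 0.31 Å longer than the calculated value.

Distances alone leave open how far each change has gone, so the electrons come next. Charges are IAO charges and bond orders are Wiberg bond orders in the IAO basis, at B3LYP-D3(BJ)/def2-SVP. Among the atoms, the computed structures show C7 with a charge of -0.35 e at the reactant end of the path and C7 with a charge of -0.15 e at the transition state. The nitrogen shows N3 with a charge of 0.05 e at the reactant end of the path and N3 with a charge of 0.02 e at the transition state. For the two bonds, the calculation finds C7-C6 with a bond order of 0.47 and C6-N3 with a bond order of 0.81. On that scale, C7-C6 stands at 41% of its change in bond order, and C6-N3 stands at 14% of its change in bond order. At the transition state, C6-N3 is less advanced than C7-C6. On average the two forming and breaking bonds stand at 28% of their change in bond order at the transition state. The blind forecast that the transition state would be early holds: the saddle point is early.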